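`N#Cc1cccc(-[c:5]2[n:8][n:6][cH:1][n:10][n:4]2)c1.C[C:7]#[CH:2]`

A phenyl ring with a cyano group meta to its point of attachment sits on C5 of the azine ring and a hydrogen atom sits on C1, while the alkyne carries a methyl group on C7 and a hydrogen atom on C2: `N#Cc1cccc(-[c:5]2[n:8][n:6][cH:1][n:10][n:4]2)c1.C[C:7]#[CH:2]>>C[C:7]1=[CH:2][C@@:5]2(c3cccc(C#N)c3)[N:8]=[N:6][C@@H:1]1[N:10]=[N:4]2`. As drawn, from left to right, this step is a Diels-Alder reaction of an azine with an alkyne. The azine `N#Cc1cccc(-[c:5]2[n:8][n:6][cH:1][n:10][n:4]2)c1` is a six-membered ring of four nitrogen atoms and two carbon atoms, with C5 and C1 opposite each other. The ring neighbours of C5 are N8 and N4, those of C1 are N6 and N10, and N8 is bonded to N6 and N4 to N10. The alkyne `[CH:2]#[C:7]C` is propyne, with the triple bond C2-C7 at the end of its three-carbon chain. Two bonds form, C5-C2 and C1-C7: the aryl-bearing ring carbon meets the hydrogen-bearing alkyne carbon, and the hydrogen-bearing ring carbon meets the methyl-bearing alkyne carbon. In the ring, C5-N4, C5-N8, N10-C1 and N6-C1 each drops to a single bond, and N4-N10 and N8-N6 each rises to a double bond. C2-C7 drops from a triple bond to a double bond. New in the product `C[C:7]1=[CH:2][C@:5]2(c3cccc(C#N)c3)[N:4]=[N:10][C@H:1]1[N:6]=[N:8]2` is a bicyclic framework: the bridgeheads C5 and C1 are linked by three two-atom bridges, N8-N6, N4-N10 and C2-C7. The bridgehead C5 now bears the substituted phenyl ring, N8, N4 and C2; the bridgehead C1 bears its hydrogen atom, N6, N10 and C7. The geometries come from B3LYP-D3(BJ)/def2-SVP; the barriers, electronic energies in the gas phase, count from the separated molecules. Between B3LYP-D3(BJ)/def2-SVP and B3LYP-D3(BJ)/def2-TZVP this step's barrier moves by +2.2 kcal/mol: from 14.1 kcal/mol to 16.3 kcal/mol. Computed alike, 182 steps of its class show a median move of +3.0 kcal/mol; the middle eight tenths reach from +2.5 kcal/mol to +4.0 kcal/mol: this step lies under the lower end of that span. For a next step of this class computed alike, add the class's median to its barrier at B3LYP-D3(BJ)/def2-SVP and allow 1.0 kcal/mol either way for the barrier at B3LYP-D3(BJ)/def2-TZVP: eight of ten or more of the steps counted came within the allowance. Left as it stands, this step's 14.1 kcal/mol at B3LYP-D3(BJ)/def2-SVP lies 2.2 kcal/mol from its barrier at B3LYP-D3(BJ)/def2-TZVP; after the median is added the sum, 17.1 kcal/mol, stands 0.8 kcal/mol away, within the allowance; that allowance is the span's longer side from the median: a step can lie beyond the end nearer the median and within the allowance. None of the 182 steps counted is this step.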